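This case begins with what the drawing offers. In `C[CH2:8][N:5](O)[CH3:1]`, N5 carries a hydroxyl group and the methyl carbon C1, and its neighbour C8 carries a methyl group and H8. In `C[CH:7]=[CH2:4]`, C7 bears a methyl group and is doubly bonded to the terminal C4. The reaction as drawn is `C[CH:7]=[CH2:4].C[CH2:8][N:5](O)[CH3:1]>>C/[CH:8]=[N:5]/O.C[CH:7]([CH3:4])[CH3:1]`. Reading the two sides against each other, C4-H8 and C7-C1 form, H8-C8 and C1-N5 break, C8-N5 rises to a double bond and C7-C4 drops to a single bond. C4, H8, C8, N5, C1 and C7 make up the ring of six reacting atoms at the transition state.

The forecaster reasoned that a methyl carbon held between N5 and C7 in a cyclic array would be hard to transfer. The forecaster reasoned that the transfer of H8 from C8 to C4 should be far easier and should lag. It expected C7-C1 to change before H8-C8. It concluded that H8 would move in a second stage behind the saddle point. The forecaster judged that this mix of advanced heavy atoms and a waiting hydrogen would place the transition state centrally overall. The forecaster inferred the height of the barrier from the poor geometry of the migrating methyl, which the weak C1-N5 bond and the new C8-N5 double bond should only partly offset.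

Energies are given in electronic energy at B3LYP-D3(BJ)/def2-SVP in the gas phase, unless something else is named, and a barrier is counted from the complex of the two partners. Bond orders are Wiberg bond orders in the IAO basis. The atoms to watch along the path are C1, between N5 and C7, and H8, between C8 and C4. 24% into the stretch of the path in which the bonds change, the electronic energy at B3LYP-D3(BJ)/def2-SVP in the gas phase stands at 70.5 kcal/mol above the complex of the two partners; C4-H8 is 1.78 Å long (bond order 0.07), C7-C1 is 2.61 Å long (0.06), H8-C8 is 1.10 Å long (0.85), C1-N5 is 2.04 Å long (0.81).

Where does the transition state lie? The transition state lies at 53% of the stretch of the path in which the bonds change. The blind forecast that the transition state would be central holds: the four forming and breaking bonds have made 41% of their change in bond order at the transition state, on average: by that measure (under 40% early, over 60% late) it is central; where it lies on the way, in per cent of the stretch, is another measure.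

How high is the saddle point? It comes out with a barrier of 99.8 kcal/mol in electronic energy above the complex of the two partners at ωB97M-V/def2-TZVP//B3LYP-D3(BJ)/def2-SVP in the gas phase. On the path itself, the calculation finds a barrier of 88.0 kcal/mol in electronic energy above the complex of the two partners at B3LYP-D3(BJ)/def2-SVP in the gas phase. The blind forecast of 60.0 kcal/mol for the barrier in electronic energy above the complex of the two partners at B3LYP-D3(BJ)/def2-SVP in the gas phase was 28.0 kcal/mol too low.

Do the bonds change together or one after the other? C7-C1 is half changed at 57% of the stretch of the path in which the bonds change, and H8-C8 is half changed at 58% of that stretch. In the optimised saddle structure, at the transition state, C7-C1 and H8-C8 are about equally far along. On the sequence of these two bonds, the blind forecast that C7-C1 would change before H8-C8 along the path stays open: the calculation does not settle it. The forecast that the path would run in two stages does not hold: the path has a single stage.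

The bonds to read next are C4-H8 and H8-C8, with C7-C1 and C1-N5 beside them. 74% into the stretch of the path in which the bonds change, the electronic energy at B3LYP-D3(BJ)/def2-SVP in the gas phase stands at 65.5 kcal/mol above the complex of the two partners; C4-H8 is 1.11 Å long (bond order 0.82), C7-C1 is 2.23 Å long (0.82), H8-C8 is 1.65 Å long (0.11), C1-N5 is 2.34 Å long (0.10). The point at 74% of that stretch is not the path's end: its energy stands 86.7 kcal/mol above the minimum at the product end of the path. The calculation gives a -21.2 kcal/mol reaction energy in electronic energy between the minima at the two ends of the path at B3LYP-D3(BJ)/def2-SVP in the gas phase.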